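How high is the barrier when this ketone meets this ruthenium hydride? We put the step on the board, an indolyl tetramethylcyclopropyl ketone and a benzene ruthenium amino alkoxide hydride: `CCCn1cc([C:3](C2C(C)(C)C2(C)C)=[O:1])c2ccccc21.[RuH:6]<-1<-2<-3<-4<-5<-6([O]CC[NH:5]6C)<-[cH]6[cH]1[cH]2[cH]5[cH]3[cH]46>>CCCn1cc([C@@H:3](C2C(C)(C)C2(C)C)[OH:1])c2ccccc21.[Ru:6]<-1<-2<-3<-4<-56([O]CC[N:5]6C)<-[cH]6[cH]1[cH]5[cH]2[cH]4[cH]63`

The drawing shows a transfer of two hydrogens, one from ruthenium and one from nitrogen, to a carbonyl group. We see C3 bonded to O1, to the indole ring and to the tetramethylcyclopropyl group, and a propyl group sits on the indole nitrogen. The ligands of Ru6 at the start include benzene and an amino alkoxide. The neural network potential OrbMol v2 gave both energies and geometries. At the start and at the end the two molecules make up a single complex. As drawn, C3-H6 and O1-H5 form while Ru6-H6 and N5-H5 break.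

The forecaster saw the drawing, the kind of step, the method and a note on the starting form, and no number. The forecaster judged the ketone a poor hydride acceptor, reasoning that the indole nitrogen fed density into the carbonyl and that this conjugation was lost on reduction, which it expected to make the step uphill. It also reasoned that the tetramethylcyclopropyl group crowded C3, and it expected both effects to raise the barrier and push the saddle point later than for a simple aryl ketone. On the metal, it judged the benzene ring a modest donor and expected the alkoxide arm to make H6 fairly hydridic. It pictured a concerted cyclic arrangement in which O1 took up H5 by hydrogen bonding while H6 moved to C3, with hydride transfer leading and proton transfer lagging. It took the starting minimum for a hydrogen-bonded encounter complex, and it reasoned that the barrier was therefore measured from a stabilised state. For the product it expected an unsaturated amido species holding the alcohol through a hydrogen bond to N5, which recovered only part of the cost. It reasoned that a lateish saddle point stretched Ru6-H6 beyond its usual value.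

We return to the board. The aromatic ring on C3 points away from the ring ligand of Ru6, and the opposite arrangement was not computed. OrbMol v2 imitates ωB97M-V/def2-TZVPD; a small network taught at this level on similar steps corrected its electronic energies. Zero-point energy is left out of the electronic energies, while a hydrogen moves in this step. The scale is gas-phase electronic energy, from the first minimum. We find a climb of 22.5 kcal/mol to the saddle point. Just one starting conformer and arrangement of the partners was followed. The step ends 12.2 kcal/mol above its start. The guess of 15.0 kcal/mol for the barrier proved 7.5 kcal/mol too low, and the guess of 6.0 kcal/mol for end minus start was 6.2 kcal/mol too low. Just this step of the cycle was computed.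

At the transition state the hydride lies nearer to carbon than to the metal but still bridges both, and the proton is on the move. C3-H6 is 1.20 Å in the transition state, and Ru6-H6 is 1.95 Å at the transition state. For C3-H6 in the transition structure the forecast stood at 1.50 Å, 0.30 Å too long, and the guess for Ru6-H6 at the transition state, 1.76 Å, ended up 0.19 Å too short. O1-H5 stands at 1.31 Å in the transition structure, and at the transition state N5-H5 measures 1.19 Å. Ru6-N5 reads 2.10 Å at the saddle point, and at the transition state O1-C3 stands at 1.34 Å. The angle Ru6-H6-C3 measures 154° in the transition structure, and at the transition state the angle N5-H5-O1 comes to 172°. No bond lengths are given for the start and the end, as too few were checked. The path runs through to the alcohol, and it is less sure that no ion pair, with the hydride alone moved, lies on the way behind a saddle point of its own.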